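Let us begin with the ring of atoms in which the bonds change. You can count it off the labelled reaction, `CC(=O)/[CH:5]=[N+:3](/C)[O-:4].O=[N+]([O-])[CH:9]=[CH2:6]>>CC(=O)[C@H:5]1[N:3](C)[O:4][C@H:9]([N+](=O)[O-])[CH2:6]1`. It runs C5, N3, O4, C9, C6 and back to C5: a ring of five atoms at the transition state, in the endo arrangement, with the acetyl carbonyl group s-trans to the C5-N3 double bond.

Who brings what? One molecule, `CC(=O)/[CH:5]=[N+:3](/C)[O-:4]`, supplies three of these atoms in a row. C5 carries the acetyl group and is drawn with a double bond to N3. N3 bears a methyl group and a formal positive charge, and O4 next to it bears the formal negative charge. The other molecule, `O=[N+]([O-])[CH:9]=[CH2:6]`, supplies two atoms: C9, which holds the nitro group, and C6, its methylene end. In the product `CC(=O)[C@H:5]1[N:3](C)[O:4][C@H:9]([N+](=O)[O-])[CH2:6]1` you find all five atoms in one saturated ring.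

Now list the changes. C5-C6 forms and O4-C9 forms. C5-N3 drops to a single bond, and C6-C9 drops to a single bond.

That leaves you with three questions. Where on the path does the transition state lie? How high is the barrier? And do the two new bonds change together, or one after the other?

Before we walk the path, two conventions. Throughout, by bond order is meant the Wiberg bond order in the IAO basis, by charge the IAO charge. For the energies, the level is B3LYP-D3(BJ)/def2-SVP in the gas phase and the energies are given in electronic energy, unless something else is named; a barrier is counted from the complex of the two partners.

Start at the reactant end, and keep your eye on the two pairs of atoms that are to be joined. In the calculation, at 4% of the stretch of the path in which the bonds change the electronic energy at B3LYP-D3(BJ)/def2-SVP in the gas phase is 4.0 kcal/mol above the complex of the two partners, with C5-C6 at 2.65 Å (bond order 0.08), O4-C9 at 2.54 Å (0.06).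

Where to look next? Go to the region of the summit. As computed, the transition state lies at 47% of the stretch of the path in which the bonds change. Take the point that comes right after it, and read the same two contacts again, one beside the other: at 51% of the stretch of the path in which the bonds change the electronic energy at B3LYP-D3(BJ)/def2-SVP in the gas phase is 13.0 kcal/mol above the complex of the two partners, with C5-C6 at 1.96 Å (bond order 0.55), O4-C9 at 2.11 Å (0.35).

How high is the climb? The path tops out with a barrier in electronic energy above the complex of the two partners at B3LYP-D3(BJ)/def2-SVP in the gas phase that comes to 13.2 kcal/mol. Single-point energies on the same geometries yield a barrier in electronic energy above the complex of the two partners at ωB97M-V/def2-TZVP//B3LYP-D3(BJ)/def2-SVP in the gas phase that comes to 16.1 kcal/mol.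

One question is still open, the one about the sequence of the two new bonds. Does the path pause anywhere between them? On that, the path has a single stage. And as for the sequence itself, along the path C5-C6 changes before O4-C9.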